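The bonds that change stand in the drawn reaction `[H]/N=C(/N)[C:7](=C)/[N+:6](O)=[C-:8]/[H]>>[H]/N=C(/N)[C:7](=C)/[CH:8]=[N:6]/O`: C7-C8 forms and C7-N6 breaks. In this step, as in every member of its class, a carbon-carbon bond forms and a carbon-nitrogen bond breaks; the members are steps that start from one molecule, all from a public data set and recomputed here. Of a structure only the changing bonds, and which of them have an atom in common, decide on membership; 10 non-hydrogen atoms is the largest member's size. The reactant is an open-chain molecule built around N6, which carries a formal positive charge and three substituents: a hydroxyl group, C7 through a single bond and C8 through a double bond. C8 carries a formal negative charge and one hydrogen, and N6 is its sole neighbour among the heavy atoms. C7 bears a terminal methylene group through a double bond. Its remaining neighbour is a carbon that carries an amino group and a double bond to an imine nitrogen with one hydrogen. In the step, C7 exchanges its nitrogen partner for a carbon partner, and the two changing bonds share C7. The product is an uncharged open-chain oxime whose new bond is C7-C8. C8 now bears C7, its hydrogen and the double bond to N6, while N6 now bears C8 and the hydroxyl group, and both formal charges are gone. Measured from the minimum at the reactant end of the path, the two barriers share one level, B3LYP-D3(BJ)/def2-SVP in the gas phase, which also gave geometries and harmonic frequencies; in this class one molecule passes through the saddle point. Zero-point energy is what a molecule's vibrations keep at absolute zero; a barrier takes in its change from starting point to saddle point. For this step the calculation gives 40.5 kcal/mol in electronic energy and 39.1 kcal/mol with zero-point energy: its correction is -1.4 kcal/mol. In the 135 steps counted for this class the median correction is -1.7 kcal/mol, four in five from -2.8 kcal/mol to -1.0 kcal/mol; this step's correction lies inside that range. Taking 1.7 kcal/mol off the electronic barrier of each of these steps gave the one with zero-point energy to within 1.1 kcal/mol in at least four cases in five: the margin to keep. Checked on this step itself: 38.8 kcal/mol from the rule, 39.1 kcal/mol from the calculation, a distance of 0.3 kcal/mol, inside the margin.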